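The job in `N#CC[C:3](CC#N)=[C:4]=O.[CH:7]#[CH:8]>>N#CC[C:3]1(CC#N)[C:4](=O)[CH:7]=[CH:8]1` is to make C3-C8 and C4-C7 and to take one bond away from each of C3-C4 and C7-C8. As drawn, from left to right, this step is a [2+2] cycloaddition of a ketene with an alkyne to a cyclobutenone. The left-hand molecule is the ketene. C3 and C4 are joined by a double bond, and C4 carries a double bond to oxygen, so C4 stands between two double bonds and bears neither hydrogen nor a carbon substituent of its own. C3 carries two identical cyanomethyl groups, each a methylene linked to a cyano group, and these two arms fill both of its remaining positions. The cyano groups and their methylene links stay as drawn through the step. The right-hand molecule is acetylene. C7 and C8 are joined by a triple bond, and each carries one hydrogen and nothing else. Both ends of the alkyne bear the same atom, so swapping the labels C7 and C8 gives the same drawn product. In the step, C3 bonds to C8 and C4 bonds to C7, and each ketene carbon pairs with one alkyne carbon. C3-C4 drops to a single bond, and C7-C8 drops to a double bond. The double bond from C4 to oxygen stays as drawn. New in the product is a four-membered ring of C3, C4, C7 and C8: C3 is now a ring carbon holding both cyanomethyl groups, C4 a ring ketone carbon, and C7 and C8 the two ends of the ring double bond, each with its hydrogen. Counted from the separated molecules: electronic energies, gas phase, geometries from B3LYP-D3(BJ)/def2-SVP throughout. This step's barrier reads 26.0 kcal/mol at B3LYP/def2-SVP and 20.5 kcal/mol at B3LYP-D3(BJ)/def2-SVP, a move by -5.5 kcal/mol. Among the 65 steps of its class computed alike the median move is -5.9 kcal/mol; between -7.9 kcal/mol and -4.7 kcal/mol lie eight of ten: this step lies inside that span. Add the class's median to a barrier at B3LYP/def2-SVP: in eight of ten or more of these steps the sum lay within 2.0 kcal/mol of the barrier at B3LYP-D3(BJ)/def2-SVP; on a next step of the class allow for as much. On this step itself 26.0 kcal/mol with the median added gives 20.1 kcal/mol, 0.4 kcal/mol from the 20.5 kcal/mol at B3LYP-D3(BJ)/def2-SVP: within that allowance; taken as it is, the barrier at B3LYP/def2-SVP misses that at B3LYP-D3(BJ)/def2-SVP by 5.5 kcal/mol; this step is itself among the 65 steps counted.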